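How high is the climb in this step, and how does it run: `C=[C:7]([O:8]C)[C@H:5](C)[O:9]N>>C=[C:7]([O:9]N)[C@@H:5](C)[O:8]C`?

Begin with what sits where in the reactant. C7 carries a methylene group through its double bond, and it also carries the methoxy oxygen O8. Its neighbour C5 carries a methyl group, a hydrogen and O9, the oxygen of the aminooxy group. The carbon-carbon bond between C5 and C7 is present on both sides of the arrow. Compare the two structures and the changes can be read off: C5-O8 and C7-O9 form, while C5-O9 and C7-O8 break. The reacting atoms C5, C7, O8 and O9 make up a ring of four atoms at the transition state.

The forecaster reasoned that C5-O9 was the weakest bond present. It thought that O8 would stabilise the positive charge developing at C5 as the aminooxy group departed. From the structures one would then expect C5-O9 to stretch at the outset, with O9 sliding toward C7. The forecaster expected C7-O9 to form ahead of C5-O8. It judged that O8 would swing onto C5 only once O9 was largely attached to C7. That should give a path running in two stages through a single transition state. The forecaster expected that transition state to be central because the breaking of C5-O9 would be advanced while C5-O8 would only be starting to form. It also expected a costly exchange because two bonds would have to stretch before the new ones gained strength. It thought that the oxygen lone pairs and the methoxy group would reduce the cost somewhat.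

Now the path itself. For the energies, barriers are counted from the minimum at the reactant end of the path; unless something else is named they are given in electronic energy, in the gas phase, at B3LYP-D3(BJ)/def2-SVP. For the bonds, bond orders are Wiberg bond orders in the IAO basis.

Take O8 and O9 on the way up: at 27% of the stretch of the path in which the bonds change the electronic energy at B3LYP-D3(BJ)/def2-SVP in the gas phase is 76.2 kcal/mol above the minimum at the reactant end of the path, with C5-O8 at 2.06 Å (bond order 0.13), C7-O9 at 2.18 Å (0.07), C5-O9 at 1.82 Å (0.64), C7-O8 at 1.76 Å (0.68).

Where does the transition state lie? The transition state lies at 49% of the stretch of the path in which the bonds change. The blind forecast that the transition state would be central holds: the four forming and breaking bonds have made 50% of their change in bond order at the transition state, on average: by that measure (under 40% early, over 60% late) it is central; where it lies on the way, in per cent of the stretch, is another measure.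

How high is that saddle point? The calculation gives a 99.9 kcal/mol barrier in electronic energy above the minimum at the reactant end of the path at ωB97M-V/def2-TZVP//B3LYP-D3(BJ)/def2-SVP in the gas phase. Beside it stands a 95.4 kcal/mol barrier in electronic energy above the minimum at the reactant end of the path at B3LYP-D3(BJ)/def2-SVP in the gas phase. The blind forecast of 52.0 kcal/mol for the barrier in electronic energy above the minimum at the reactant end of the path at B3LYP-D3(BJ)/def2-SVP in the gas phase was 43.4 kcal/mol too low.

Do the bonds change together or one after the other? Along the path C7-O9 lags behind C5-O9, and along the path C7-O9 lags behind C7-O8. Turning to O8, along the path C5-O8 lags behind C7-O8.

Next, the two new bonds. The blind forecast that C7-O9 would change before C5-O8 along the path has the numbers leaning against it: they put C5-O8 ahead, though not by enough on every measure for a firm call. As for the shape of the path, the forecast that the path would run in two stages does not hold: the path has a single stage.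

Now look at O8 on C5 and O9 on C7: at 99% of the stretch of the path in which the bonds change the electronic energy at B3LYP-D3(BJ)/def2-SVP in the gas phase is 25.4 kcal/mol above the minimum at the reactant end of the path, with C5-O8 at 1.50 Å (bond order 0.90), C7-O9 at 1.58 Å (0.87), C5-O9 at 2.28 Å (0.02), C7-O8 at 2.27 Å (0.03). At 99% of that stretch the path is not yet at its end: the energy there lies 26.6 kcal/mol above the minimum at the product end of the path. The step has a reaction energy in electronic energy between the minima at the two ends of the path at B3LYP-D3(BJ)/def2-SVP in the gas phase that comes to -1.2 kcal/mol.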